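`C[C:9]#[N+:2][C-:1](C1CCC1)[C:4](C)=[O:8]`

Which bonds have to be made and broken among C9, N2, C1, C4 and O8 in `C[C:9]#[N+:2][C-:1](C1CCC1)[C:4](C)=[O:8]>>C[c:9]1[n:2][c:1](C2CCC2)[c:4](C)[o:8]1`?

The step drawn here, read from left to right, is a ring closure of a C-acyl nitrile ylide to an oxazole.

One bond has to be made, C9-O8, and no pair of bonded atoms comes apart; the other changes are changes of bond order between atoms that are already joined. Each side holds one molecule, and the two molecules are isomers. The reactant `C[C:9]#[N+:2][C-:1]([C:4](C)=[O:8])C1CCC1` is an open chain. Its C9-N2 bond is drawn as a triple bond, and C9 bears a methyl group. N2 carries the formal positive charge and C1 the formal negative charge. C1 bears a cyclobutyl group. C4 is a ketone carbon with a methyl group, and O8 is its carbonyl oxygen. The new bond C9-O8 joins the two ends of this chain. C9 has two bonded neighbours in the reactant and three in the product, O8 being the new one. The product `C[c:9]1[n:2][c:1](C2CCC2)[c:4](C)[o:8]1` is an oxazole, a five-membered ring with one oxygen and one nitrogen, and it is drawn with no formal charges. In the Kekulé form of this ring, C9-N2 drops to a double bond. C4-O8 drops to a single bond. C1-C4 rises to a double bond.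

Energies, geometries and harmonic frequencies alike come from B3LYP-D3(BJ)/def2-SVP, gas phase; for both reaction energies the reactant side's energy is taken off the product side's: a difference between the reactant and the product, each at its lowest located minimum; the class is one in which one molecule becomes another. This step's reaction energy is -42.2 kcal/mol in electronic energy and -39.8 kcal/mol with zero-point energy: a correction of +2.4 kcal/mol. Every vibration keeps some energy even at absolute zero, its zero-point energy, and the correction is the change of that energy; no molecule is gained or lost here, so the correction reflects stiffer or softer vibrations, not more or fewer of them. Across all classes, over 17,607 computed steps in which one molecule becomes another (none larger than 26 non-hydrogen atoms), 0.0 kcal/mol is the median correction, and from -0.9 kcal/mol to +1.9 kcal/mol lie four in five; without a class to go by, the rule by the count of molecules gives the estimate: the electronic reaction energy itself, with a margin of 1.9 kcal/mol. Within the class, over 54 counted steps, the correction has its median at +2.2 kcal/mol; +1.8 kcal/mol to +2.5 kcal/mol holds four of five; the step told here stands inside that range. The reaction energy with zero-point energy of a further step of this class is estimated as its electronic reaction energy plus 2.2 kcal/mol, the margin being 0.4 kcal/mol (how far that range reaches from its median: at least four in five of the counted steps stay within that margin); the two margins come from how far the corrections scatter; the error of the level itself is in neither. This step by the count of molecules: -42.2 kcal/mol unchanged, against -39.8 kcal/mol from the calculation, a gap of 2.4 kcal/mol, outside the count's margin of 1.9 kcal/mol. Worked with the class's median, -42.2 kcal/mol plus 2.2 kcal/mol comes to -40.0 kcal/mol, which lies 0.2 kcal/mol from the computed -39.8 kcal/mol, inside the class's margin of 0.4 kcal/mol; here the class's rule comes nearer. With the geometries unchanged, a better level, ωB97M-V/def2-TZVP, gives this step an electronic reaction energy of -51.0 kcal/mol.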